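Look at `C[CH:3]1[NH:1][C:4](=O)[CH:5]1N` with me, and you see a ring of four atoms: N1, C3, C5 and C4. C3 carries a methyl group, C4 the carbonyl oxygen, and C5 an amino group. Swap that amino group for a hydroxy group and you have `CC1NC(=O)C1O`. Call these the amino member and the hydroxy member.

What happens to the ring? You can read it off the drawn reaction, `C[CH:3]1[NH:1][C:4](=O)[CH:5]1N>>C/[CH:3]=[CH:5]/N.O=[C:4]=[NH:1]`. C5-C4 breaks, C3-N1 breaks, C5-C3 rises to a double bond and N1-C4 rises to a double bond. And where does the change sit? Directly on C5, an atom that loses one bond and gains double-bond character in another.

What would you expect from the structures alone? The forecaster reasoned that N1 would take up electron density as C3-N1 lengthens, and that C3 and C5 would carry some positive character. A lone-pair donor on C5 should then stabilize the transition state. The forecaster thought nitrogen a stronger pi donor than oxygen. It expected the amino member to have the lower barrier, and it guessed a figure for the gap.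

A word on the energies comes next. Barriers are counted from the minimum at the reactant end of the path; unless something else is named they are given in electronic energy, in the gas phase, at ωB97M-V/def2-TZVP//B3LYP-D3(BJ)/def2-SVP. The blind forecast that the amino member would have the lower barrier does not hold: the barrier in electronic energy above the minimum at the reactant end of the path at ωB97M-V/def2-TZVP//B3LYP-D3(BJ)/def2-SVP in the gas phase for the amino member, 52.1 kcal/mol, is higher than that for the hydroxy member, 48.3 kcal/mol. Now the size of the gap: the blind forecast of 4.0 kcal/mol for the gap by which the amino member would lie below the other, both barriers taken in electronic energy above the minimum at the reactant end of the path at ωB97M-V/def2-TZVP//B3LYP-D3(BJ)/def2-SVP in the gas phase, came out 7.8 kcal/mol too large. With the hydroxy group on C5 in place of the amino group, the barrier in electronic energy above the minimum at the reactant end of the path at ωB97M-V/def2-TZVP//B3LYP-D3(BJ)/def2-SVP in the gas phase of the hydroxy member lies 3.8 kcal/mol below that of the amino member.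

What do the two transition states look like? By bond order is meant the Wiberg bond order in the IAO basis, at B3LYP-D3(BJ)/def2-SVP. Begin at the atom that carries the change, with C5-C4: the share of its change in bond order that C5-C4 has made at the transition state of the amino member, 38%, is larger than that at the transition state of the hydroxy member, 32%. Now turn to C3-N1: the two members are about the same in the mean share of their change in bond order that the two breaking bonds have made and the share of its change in bond order that C3-N1 has made, all at the transition state. Inside each member, at the transition state of the amino member, C3-N1 is further along than C5-C4, and C3-N1 is further along than C5-C4 at the transition state of the hydroxy member.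

How evenly do the bonds change? The synchronicity at the transition state of the amino member, 0.65, is larger than that at the transition state of the hydroxy member, 0.57. Where on the path does the saddle point sit? The transition state is central in both members. And where does the step end? The reaction energy in electronic energy between the minima at the two ends of the path at ωB97M-V/def2-TZVP//B3LYP-D3(BJ)/def2-SVP in the gas phase for the amino member, 5.8 kcal/mol, is lower than that for the hydroxy member, 7.5 kcal/mol.

One more look at the barriers: the calculation also gives a barrier for the amino member of 48.6 kcal/mol in electronic energy above the minimum at the reactant end of the path at B3LYP-D3(BJ)/def2-SVP in the gas phase. Beside it stands a barrier for the hydroxy member of 45.1 kcal/mol in electronic energy above the minimum at the reactant end of the path at B3LYP-D3(BJ)/def2-SVP in the gas phase.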